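The bonds to make and to break are read off the labelled reaction, `C[C:6]1=[CH:7][C@@H:4](OC(F)(F)F)[O:1]1>>C[C:6](/[CH:7]=[CH:4]/OC(F)(F)F)=[O:1]`. As drawn, from left to right, this step is a four-electron ring opening of a 2H-oxete. O1-C4 breaks, and the product side holds no bond between two atoms that are unbonded in the reactant. The other changes lie in bonds that are present on both sides: O1-C6 rises to a double bond, C7-C4 rises to a double bond, and C6-C7 drops to a single bond. The reactant, `C[C:6]1=[CH:7][C@@H:4](OC(F)(F)F)[O:1]1`, is a four-membered ring of one oxygen and three carbons, with one carbon-carbon double bond inside the ring. In this ring C6 carries a methyl group and C7 a hydrogen, while C4 is a stereocentre bearing a hydrogen and a trifluoromethoxy group. The product, `C[C:6](=[O:1])/[CH:7]=[CH:4]/OC(F)(F)F`, is an open-chain methyl ketone with a carbon-carbon double bond attached to its carbonyl carbon. Here O1 is the carbonyl oxygen on C6, and C4 is an alkene carbon bearing the trifluoromethoxy group. Across C7-C4 that group stands trans to the acetyl group.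

The two levels differ in how the energy is computed, not in the structures: the geometries are those of B3LYP-D3(BJ)/def2-SVP; reaction energies are differences between the reactant and the product, each at its lowest located minimum; electronic energies in the gas phase are used throughout. This step's reaction energy is -26.1 kcal/mol at B3LYP-D3(BJ)/def2-SVP and -22.2 kcal/mol at ωB97M-V/def2-TZVP; the shift is +3.9 kcal/mol. Within the class, over 319 counted steps, the median shift is +4.3 kcal/mol, with eight of ten between +2.6 kcal/mol and +5.8 kcal/mol; this step, one of those counted, lies inside that span. For a further step of this class, the class's rule gives that step's reaction energy at ωB97M-V/def2-TZVP as the one at B3LYP-D3(BJ)/def2-SVP plus 4.3 kcal/mol, give or take 1.7 kcal/mol, that span's farthest reach from its median; it is the shift's spread that the margin measures: how near either level comes to the true value is another matter. On this step: -26.1 kcal/mol plus 4.3 kcal/mol gives -21.8 kcal/mol; the calculation at ωB97M-V/def2-TZVP has -22.2 kcal/mol, 0.4 kcal/mol away, inside the margin.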